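`C1CC1/[CH:8]=[S+:3]/[O-:4].C[C:2]#[C:1]Br>>C[C:2]1=[C:1](Br)[C@@H:8](C2CC2)[S:3][O:4]1`

`C1CC1/[CH:8]=[S+:3]/[O-:4].C[C:2]#[C:1]c1ccoc1>>C[C:2]1=[C:1](c2ccoc2)[C@@H:8](C2CC2)[S:3][O:4]1`

The two reactions shown share their class: either one, taken from left to right as drawn, is a 1,3-dipolar cycloaddition of a sulfine (a thiocarbonyl oxide) to an alkyne.

The bromo member and the 3-furyl member have the same sulfine on the left-hand side: C8, which carries a cyclopropyl ring and one hydrogen, is double-bonded to S3, and S3, formally positive, is bonded to the formally negative O4. Beside it in each member stands an alkyne whose triple bond joins C1 to C2, with a methyl group on C2. The right-hand side of each member is one molecule with a five-membered ring, which runs C1, C2, O4, S3, C8 and closes back to C1. Two bonds form: C8-C1 and O4-C2 are new bonds. C8-S3 drops to a single bond, and C1-C2, a triple bond on the left-hand side, is a double bond in the ring. The formal charges on S3 and O4 are gone. The one group changed between the members stands on C1: a bromine atom in the bromo member, and in the 3-furyl member a furan ring attached through a ring carbon. On the left-hand side that group is on an alkyne carbon; on the right-hand side it is on a ring carbon bonded to C2 and C8. On both sides, then, it stands directly on an atom whose bonds change.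

Two reaction energies within 1.0 kcal/mol of each other are too close to call; otherwise the more negative one is named as the lower; the level B3LYP-D3(BJ)/def2-SVP and electronic energy are common to the four reaction energies; one definition serves both members: right-hand side less left-hand side, taken between the separate, relaxed molecules of the two sides; the structures of reactants and products were optimised once, in the gas phase, and both media use them.

The reaction energies in the gas phase are -69.2 kcal/mol (the bromo member) and -62.1 kcal/mol (the 3-furyl member): the bromo member is lower in reaction energy by 7.1 kcal/mol.

Taken in a conductor-like polarizable continuum model of acetonitrile, the reaction energy is -64.1 kcal/mol in the bromo member's case and -56.7 kcal/mol in the 3-furyl member's: the bromo member is lower in reaction energy by 7.4 kcal/mol.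

The difference, the 3-furyl member's reaction energy less the bromo member's, is itself a reaction energy: that of a formal exchange, the 3-furyl member's reaction run forwards and the bromo member's run backwards.

The step from the gas phase to the conductor-like model of acetonitrile changes the reaction energy of the bromo member by +5.1 kcal/mol and that of the 3-furyl member by +5.4 kcal/mol; that takes the difference from +7.1 kcal/mol to +7.4 kcal/mol: a change of 0.3 kcal/mol.

From 461 reactions of this class 566 pairs were formed and counted: signs aside, the median is 4.7 kcal/mol for a reaction energy's shift and 0.5 kcal/mol for a difference's change, and 1.0 kcal/mol bounds the change in eight pairs out of ten; a lower member is named in the gas phase in 435 pairs; in the conductor-like model of acetonitrile that member stays lower in 411, gives way in 1, and the call is too close in 23; that count includes this pair.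

On a further pair from this class, carry the difference in the gas phase over unchanged; eight times out of ten the difference in the conductor-like model of acetonitrile lies within 1.0 kcal/mol of that; in 411 of the 435 ranked pairs the lower member stays the same; single reaction energies are shifted at least twice as much, 4.7 kcal/mol against 0.5 kcal/mol in the median; the 1.0 kcal/mol reflects how the differences scatter, not how accurate the continuum model is.

Held against that rule, this pair's difference changes by 0.3 kcal/mol, within the rule's 1.0 kcal/mol; the bromo member stays the lower member, in the gas phase and in the conductor-like model of acetonitrile.

How often such an estimate holds was counted on some computed cases of the class; for further cases it may hold less often.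

A basis as small as def2-SVP describes oxidised sulfur poorly. B3LYP-D3(BJ)/def2-SVP puts the gas-phase reaction energies too low: on the same geometries ωB97M-V/def2-TZVP gives -58.2 kcal/mol for the bromo member and -51.8 kcal/mol for the 3-furyl member.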